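Here is the step as drawn: `CC(C)[CH:2]=[O:9].C[C:5](O)([OH:1])[CH3:6]>>C[C:5](O)=[O:1].CC(C)[CH:2]([OH:9])[CH3:6]`. Two bonds have to be made, C6-C2 and H1-O9, and two have to be broken, C5-C6 and O1-H1. C5-O1 rises to a double bond and C2-O9 drops to a single bond. Reading it as a synthetic chemist, I see the aldehyde carbon C2 taking on a methyl group, C6, from C5, the carbon that carries the two hydroxyl groups. The aldehyde oxygen O9 picks up H1 from O1. So a carbon and a hydrogen both cross from one molecule to the other in the same step, and C5 ends up as the carbon of an acid.

The saddle point of this step was located at B3LYP-D3(BJ)/def2-SVP in gas phase, and at that saddle point the reacting atoms form a ring of six atoms. The minima on both sides were optimised at that level too. Every other level here is a single point on those geometries. When I read a barrier in a paper, I want to know whose barrier it is. How high is this one at the level that found the structures? What do three other levels give? How far apart do the numbers lie?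

For what comes next, the level is B3LYP-D3(BJ)/def2-SVP in the gas phase and the energies are given in electronic energy, unless something else is named; a barrier is counted from the separated molecules. The starting point is a barrier of 57.7 kcal/mol in electronic energy above the separated molecules at B3LYP-D3(BJ)/def2-SVP in the gas phase. The first single point, which keeps the basis set of the geometry's own level, comes out at a barrier of 65.6 kcal/mol in electronic energy above the separated molecules at B3LYP/def2-SVP//B3LYP-D3(BJ)/def2-SVP in the gas phase. The second, with another functional and another basis set, gives a barrier of 66.8 kcal/mol in electronic energy above the separated molecules at M06-2X/def2-TZVP//B3LYP-D3(BJ)/def2-SVP in the gas phase. The third, with yet another functional on that same basis set, stands at a barrier of 68.2 kcal/mol in electronic energy above the separated molecules at ωB97M-V/def2-TZVP//B3LYP-D3(BJ)/def2-SVP in the gas phase.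

Now the two ends of the step, the starting molecules and the products. What does the whole change come to? The geometry's own level returns a -15.3 kcal/mol reaction energy in electronic energy between the separate, relaxed molecules of the two sides at B3LYP-D3(BJ)/def2-SVP in the gas phase. The first single point gives a -14.8 kcal/mol reaction energy in electronic energy between the separate, relaxed molecules of the two sides at B3LYP/def2-SVP//B3LYP-D3(BJ)/def2-SVP in the gas phase. The second gives a -14.4 kcal/mol reaction energy in electronic energy between the separate, relaxed molecules of the two sides at M06-2X/def2-TZVP//B3LYP-D3(BJ)/def2-SVP in the gas phase. The third gives a -14.5 kcal/mol reaction energy in electronic energy between the separate, relaxed molecules of the two sides at ωB97M-V/def2-TZVP//B3LYP-D3(BJ)/def2-SVP in the gas phase.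

Back to the barrier, and to the gap between each single point and the level that supplied the structures. What is that gap for each one, taken in the same order? For the first, in electronic energy in the gas phase, the change from B3LYP-D3(BJ)/def2-SVP to B3LYP/def2-SVP//B3LYP-D3(BJ)/def2-SVP raises the barrier, counted from the separated molecules, by 7.9 kcal/mol. For the second, in electronic energy in the gas phase, the change from B3LYP-D3(BJ)/def2-SVP to M06-2X/def2-TZVP//B3LYP-D3(BJ)/def2-SVP raises the barrier, counted from the separated molecules, by 9.1 kcal/mol. For the third, in electronic energy in the gas phase, the change from B3LYP-D3(BJ)/def2-SVP to ωB97M-V/def2-TZVP//B3LYP-D3(BJ)/def2-SVP raises the barrier, counted from the separated molecules, by 10.5 kcal/mol.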